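In `CC(C)[CH:5]=[C:8]=O.COC(=O)OC[CH:4]=[O:7]>>COC(=O)OC[C@@H:4]1[C@H:5](C(C)C)[C:8](=O)[O:7]1`, an isopropyl group and one hydrogen sit on C5, the terminal carbon of the ketene, whose central carbon C8 carries the terminal oxygen, while C4, the aldehyde carbon, bears one hydrogen and a methylene group bonded to an oxygen of a methyl carbonate. The step drawn here, read from left to right, is a [2+2] cycloaddition of a ketene with a carbonyl compound to a beta-lactone. On the left stand two separate molecules: the ketene `CC(C)[CH:5]=[C:8]=O`, with C5 and C8 joined by a double bond, and the aldehyde `COC(=O)OC[CH:4]=[O:7]`, with C4 and O7 joined by a double bond. On the right stands one molecule, `COC(=O)OC[C@H:4]1[O:7][C:8](=O)[C@H:5]1C(C)C`. Its ring has four atoms, three carbons and one oxygen. The new bonds are C5-C4, between the terminal ketene carbon and the aldehyde carbon, and C8-O7, between the central ketene carbon and the aldehyde oxygen. In the same step, C5-C8 drops to a single bond and C4-O7 drops to a single bond: the second bond of each drawn double bond is gone. C8 is now the carbonyl carbon of the lactone, and O7 is its ring oxygen. Neither C4 nor C5 is a stereocentre on the left side; on the right side both are, and the drawing fixes the configuration at each. Throughout this class two molecules become one; everything here is at B3LYP-D3(BJ)/def2-SVP in the gas phase, the geometries and harmonic frequencies too; each reaction energy is the difference between the separate, relaxed molecules of the two sides: what the product side has, less what the reactant side has. This step has an electronic reaction energy of -35.3 kcal/mol; with zero-point energy it stands at -30.2 kcal/mol: a correction of +5.1 kcal/mol. Every vibration keeps some energy even at absolute zero, its zero-point energy; two molecules end as one, so free motion has turned into further vibrations, and the product side holds more zero-point energy. Whatever the class, over 22,029 computed steps in which two molecules become one, the largest with 28 non-hydrogen atoms, the median correction is +4.5 kcal/mol, four in five from +3.4 kcal/mol to +5.6 kcal/mol; without a class to go by, the estimate is the electronic reaction energy plus 4.5 kcal/mol, give or take 1.1 kcal/mol. That margin comes from the classes counted, most of them cycloadditions, and holds less often outside them. +4.8 kcal/mol is the median correction of 383 counted steps of this one class; four in five of them lie from +4.2 kcal/mol to +5.2 kcal/mol; the step told here stands inside that range. The class's rule gives a further step's reaction energy with zero-point energy as its electronic reaction energy plus 4.8 kcal/mol, give or take 0.6 kcal/mol (how far that range reaches from its median); such a margin covers the correction alone and says nothing of how accurate either reaction energy is. Here the rule by the count of molecules yields -30.8 kcal/mol and the calculation -30.2 kcal/mol: a gap of 0.6 kcal/mol, inside that rule's margin of 1.1 kcal/mol. The class's rule yields -35.3 kcal/mol plus 4.8 kcal/mol, that is -30.5 kcal/mol, and leaves 0.3 kcal/mol to the computed -30.2 kcal/mol: inside the class's margin of 0.6 kcal/mol; here the class's rule comes nearer.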